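`C(O[C:3]#[CH:6])[NH:2][CH2:7][CH3:9]>>C1O[C:3](=[CH2:6])[NH:2]1.[CH2:9]=[CH2:7]` Of the four bonds that form or break in this drawing, is it the new bond between the amine nitrogen and the oxygen-bearing alkyne carbon that has come furthest at the transition state?

As drawn, an ethynyl ether is tied through a methylene group to an ethylamine. The ethyl group leaves as ethene, and a four-membered ring with an exocyclic methylene group closes. C6-H9 and N2-C3 form; C9-H9 and C7-N2 break.

The reactant is `C(O[C:3]#[CH:6])[NH:2][CH2:7][CH3:9]`; the ring product is `C1O[C:3](=[CH2:6])[NH:2]1` and the ethene is `[CH2:9]=[CH2:7]`. For the ring product and the ethene, where the path ends, the product molecules lie side by side in one complex.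

Reactant end of the path, transition state, product end: in that order, the Wiberg orders (IAO basis, at B3LYP-D3(BJ)/def2-SVP) of the bonds that change: C6-H9 0.00, 0.41, 0.95; N2-C3 0.00, 0.92, 1.08; C9-H9 0.96, 0.49, 0.00; C7-N2 1.00, 0.61, 0.00; C7-C9 1.02, 1.26, 2.03; C3-C6 2.72, 1.94, 1.76. For the nitrogen-to-alkyne bond and its three companions, of the bonds that form or break, N2-C3, which forms, has come furthest at the transition state, 86% of its change in bond order, and C7-N2, which breaks, least, 39%. N2-C3 is the bond that closes the ring, and C7-N2 is the bond that holds the ethyl group on nitrogen. Over the bonds that form or break (C6-H9, N2-C3, C9-H9 and C7-N2), and not over those that only change their order, the synchronicity at the transition state comes to 0.81; at 1 all of them would have gone through the same share of their change in bond order.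

Atom by atom, the IAO charge, at B3LYP-D3(BJ)/def2-SVP, in e at the reactant end of the path, the transition state, the product end: H9 0.14, 0.18, 0.15; C9 -0.40, -0.48, -0.27; C7 -0.12, -0.13, -0.28; N2 -0.36, -0.19, -0.39; C3 0.15, 0.20, 0.31; C6 -0.36, -0.48, -0.46. N2 is the amine nitrogen, placed between the methylene group of the tether and the ethyl group, and N2 is more positive at the transition state than at either end of the path: by 0.17 e than at the reactant end, by 0.20 e than at the product end. C6 is the terminal alkyne carbon, the one that receives H9 from the methyl end of the ethyl group, and on the way to the transition state C6 has become more negative by 0.12 e: the largest such shift among the named atoms.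

The Wiberg orders of an atom's own changing bonds, summed at the reactant end of the path, then at the transition state, then at the product end: N2 (N2-C3 and C7-N2): 1.00, 1.53, 1.08, with its highest value at the transition state; C6 (C6-H9 and C3-C6): 2.72, 2.35, 2.71, with its lowest value at the transition state. Of every 100 labelled nitrogen and oxygen atoms, in the steps computed for this set as this one was, that have two or more changing bonds and are more positive at the transition state than at either end of the path, the sum of these bonds' orders is highest at the transition state, by 0.10 or more against both ends, in 97, neither highest nor lowest by that much in 2, and lowest in 1; N2 is one of the 97 with the highest sum at the transition state.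

For this ring closure with release of ethene the calculation gives a barrier of 72.2 kcal/mol in electronic energy above the minimum at the reactant end of the path at ωB97M-V/def2-TZVP//B3LYP-D3(BJ)/def2-SVP in the gas phase.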